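`Br[C:3]#[N+:1][O-:2].O=C1CCC[CH:8]=[C:4]1F`

Notes to self on this one. Start with what sits on the reacting atoms. C3 carries a bromine, and its only other neighbour is N1, to which it is triple-bonded. N1 bears the formal plus charge and O2, at the other end of the chain, the formal minus. That is `Br[C:3]#[N+:1][O-:2]`: three reacting atoms in a row, with the bromine as the one substituent. The other molecule, `O=C1CCC[CH:8]=[C:4]1F`, is a six-membered ring ketone with a double bond between C4 and C8. C4 carries a fluorine and is bonded directly to the carbonyl carbon, which has no label. C8 carries one hydrogen and is bonded to a ring methylene group. Three methylene groups in a row link it back round to the carbonyl carbon.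

Now the change itself, written out as `Br[C:3]#[N+:1][O-:2].O=C1CCC[CH:8]=[C:4]1F>>O=C1CCC[C@@H:8]2[C:3](Br)=[N:1][O:2][C@:4]12F`. The new bond C3-C8 forms, and O2-C4 forms in the same step. C3-N1 drops to a double bond, and C8-C4 drops to a single bond. The formal charges are gone from the drawing of the product, `O=C1CCC[C@@H:8]2[C:3](Br)=[N:1][O:2][C@:4]12F`. It has a new five-membered ring made of C3, N1, O2, C4 and C8, and this ring shares C4 and C8 with the old six-membered ring. Where does everything end up? The bromine stays on C3, which is now a ring carbon. The fluorine stays on C4, whose other three neighbours are O2, C8 and the carbonyl carbon. The ketone group stays in the six-membered ring, right next to C4. C8 keeps its hydrogen and now has C3, C4 and the ring methylene as neighbours. O2 stays attached to N1, and C4 and C8 are both drawn as stereocentres.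

This reaction's class has a card, which rests on 51 reactions of our own computing; each is, as drawn, a 1,3-dipolar cycloaddition of a nitrile oxide to an alkene, and has a path that joins its two ends; all of them pair a nitrile oxide with a cyclic enone, and vary in the group on the nitrile oxide's carbon and in the group on the double-bond carbon beside the carbonyl carbon of the cyclohexenone. Energies are electronic energies at ωB97M-V/def2-TZVP//B3LYP-D3(BJ)/def2-SVP in the gas phase; a barrier counts from the separated molecules. From 8.6 kcal/mol to 14.5 kcal/mol run the middle eight tenths of the card's barriers; the median of all is 12.2 kcal/mol. With each member left out in turn, the median of the others misses its barrier by 2.0 kcal/mol on the mean and comes within two kcal/mol for 57% of them. Left out in its turn, this reaction is given 12.2 kcal/mol. Its calculated barrier is 9.8 kcal/mol. Among the card's barriers this one lies inside the span that holds eight of ten. At 2.4 kcal/mol too high, the estimate's miss is about as large as the card's mean error of 2.0 kcal/mol. At the saddle point, for C3-C8 the card's middle eight tenths run from 2.12 Å to 2.28 Å, the card's estimate is 2.21 Å, the calculated length 2.21 Å; for O2-C4 the card's middle eight tenths run from 2.20 Å to 2.56 Å, the card's estimate is 2.31 Å, the calculated length 2.50 Å. Judged by how far the bond changes have come, the transition state is early.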